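Which atoms make up the ring in which the bonds change? The reaction as drawn is `O=[C:6]=[N:7][CH:1](O)[NH2:3]>>O=[C:6](/[N:7]=[CH:1]/O)[NH2:3]`. This step is classed by the bonds that change in it: a carbon-nitrogen bond forms, a carbon-nitrogen bond breaks, a carbon-nitrogen single bond becomes a double bond and a carbon-nitrogen double bond becomes a single bond; the other members are steps that start from one molecule, taken from a public data set and computed anew, that share this pattern. Of a structure only the changing bonds, and which of them have an atom in common, decide on membership; 10 non-hydrogen atoms is the largest member's size.

The reacting atoms C1, N3, C6 and N7 form a ring of four atoms at the saddle point. What does each of them hold in the reactant? The reactant is a single open-chain molecule built on C1. C1 bears one hydrogen, a hydroxyl group, the amino nitrogen N3 and N7. N3 bears two hydrogens. N7 bears no hydrogen and is doubly bonded to C6, and C6 is doubly bonded to its oxygen. N7, C6 and that oxygen make up an isocyanate group on C1.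

Which bonds change between these atoms? N3-C6 forms, and C1-N3 breaks: the amino group changes its carbon, from C1 to C6. N7-C6 drops to a single bond, and C1-N7 rises to a double bond.

What is new in the product? C6 is now a carbonyl carbon that bears N3 and N7. C1 bears its hydroxyl group, its hydrogen and a double bond to N7.

One level throughout, B3LYP-D3(BJ)/def2-SVP, gas phase, geometries and harmonic frequencies included; in this class one molecule passes through the saddle point; each barrier is taken from the minimum at the reactant end of the path. Zero-point energy is what a molecule's vibrations keep at absolute zero; a barrier takes in its change from starting point to saddle point. In electronic energy the barrier is 33.8 kcal/mol, with zero-point energy 33.3 kcal/mol: this step's correction comes to -0.5 kcal/mol. Over 99 counted steps of the class: a median correction of -1.6 kcal/mol, -2.5 kcal/mol to -0.8 kcal/mol for four in five; this step's correction lies over that range. On a further step of the class take 1.6 kcal/mol off the electronic barrier and keep a margin of 0.9 kcal/mol: that held in at least four of five counted steps. The rule's answer for this step is 32.2 kcal/mol, the calculated barrier 33.3 kcal/mol; they part by 1.1 kcal/mol: outside the margin.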